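`C[C:5](=O)[CH2:9]/[C:4](C)=[CH:6]/N`

C6 carries an amino group and one hydrogen, C4 a methyl group, C5 a carbonyl oxygen and a methyl group, and C9 two hydrogens. The step is drawn as `C[C:5](=O)[CH2:9]/[C:4](C)=[CH:6]/N>>C[C:5](=O)[C:4]1(C)[CH:6](N)[CH2:9]1`. By its class are meant the steps of two public data sets, computed anew, that share its pattern of bonds formed, broken and changed in order between the same elements.

What is the starting molecule? It is an open-chain ketone with one carbon-carbon double bond, between C4 and C6. C9 is the methylene carbon that links the carbonyl carbon C5 to the alkene carbon C4. The amino group stands on the alkene carbon that has no bond to C9. The drawn molecule has no ring and no formal charge.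

Which bonds change? Two bonds form and one breaks. C9-C5 breaks, and the carbonyl carbon parts from the methylene carbon. C5-C4 forms, which joins the carbonyl carbon to the methyl-bearing alkene carbon. C9-C6 forms between the methylene carbon and the amino-bearing alkene carbon. C4-C6 drops to a single bond.

What stays as drawn? The link between C4 and C9 is kept. The oxygen and the methyl group stay on C5, the methyl group stays on C4, and the amino group stays on C6. No hydrogen changes its carbon.

How are the reacting atoms arranged at the saddle point? They form a ring of four atoms.

What is new in the product? It holds a three-membered carbon ring of C4, C6 and C9. C4 now bears the methyl group and the acetyl group, C6 the amino group and one hydrogen, and C9 its two hydrogens. The drawn product has no double bond left between carbons.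

Electronic energies in the gas phase, barriers from the minimum at the reactant end of the path; both levels on geometries from B3LYP-D3(BJ)/def2-SVP. At B3LYP/def2-SVP this step's barrier is 72.8 kcal/mol, at B3LYP-D3(BJ)/def2-SVP 72.2 kcal/mol: a move by -0.6 kcal/mol. The 256 steps of its class computed alike show -0.5 kcal/mol in the median for that change, eight of ten between -1.8 kcal/mol and +0.2 kcal/mol: this step lies inside that span. A small median move, -0.5 kcal/mol: what counts on a next step of this class computed alike is the allowance, 1.3 kcal/mol around the barrier at B3LYP/def2-SVP with the median added: it held in eight of ten or more of these steps. For this step the sum is 72.3 kcal/mol and the barrier at B3LYP-D3(BJ)/def2-SVP 72.2 kcal/mol: 0.1 kcal/mol apart, within the allowance; without the median added the miss is 0.6 kcal/mol; this step is itself among the 256 steps counted.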